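On the left of `COC(=O)[CH2:6][C:5]1([N+:3](C)(C)[O-:1])CCC1>>COC(=O)[CH:6]=[C:5]1CCC1.C[N:3](C)[OH:1]`, C5 carries a positively charged nitrogen, N3, which bears two methyl groups and a negatively charged oxygen, O1, and the neighbouring carbon C6 carries a methyl ester group.

The step drawn here, read from left to right, is a Cope elimination.

The reactant, `COC(=O)[CH2:6][C:5]1([N+:3](C)(C)[O-:1])CCC1`, is one molecule that is both an amine oxide and a methyl ester. Its carbon ring has four atoms. C5 belongs to that ring and bears no hydrogen: its four bonds go to two ring carbons, to N3 and to C6. C6 is a methylene carbon with two hydrogens, H6 among them, and its remaining bond goes to the carbonyl carbon of the ester. The right side shows two separate neutral molecules. One is `COC(=O)[CH:6]=[C:5]1CCC1`, a methyl ester in which C6 bears one hydrogen and is double-bonded to the ring carbon C5. The other is `C[N:3](C)[OH:1]`, dimethylhydroxylamine, whose oxygen O1 now bears the former H6. H6 passes from C6 to O1: the H6-O1 bond forms and the H6-C6 bond breaks. The C5-N3 bond breaks in the same step, and this cuts the nitrogen unit away from the carbon skeleton. C6-C5 rises to a double bond.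

Reaction energies are differences between the separate, relaxed molecules of the two sides; all energies are electronic energies in the gas phase; the geometries come from B3LYP-D3(BJ)/def2-SVP and stay the same at both levels. The reaction energy of this step is -7.7 kcal/mol at B3LYP/def2-SVP, 4.3 kcal/mol at B3LYP-D3(BJ)/def2-SVP: the reaction energy shifts by +12.0 kcal/mol; the two levels give the reaction energy opposite signs. Over 61 counted steps of this class, the median shift is +8.2 kcal/mol, with eight of ten between +6.5 kcal/mol and +10.3 kcal/mol; this step, one of those counted, lies over that span. On a further step of the class, its reaction energy at B3LYP/def2-SVP plus 8.2 kcal/mol stands for the one at B3LYP-D3(BJ)/def2-SVP; the margin is 2.1 kcal/mol (how far the span above reaches from its median); the margin is on the shift between the two levels alone, not on how accurate either level is. For this step the rule yields -7.7 kcal/mol plus 8.2 kcal/mol, that is 0.5 kcal/mol; at B3LYP-D3(BJ)/def2-SVP the calculation gives 4.3 kcal/mol, a gap of 3.8 kcal/mol, outside the margin.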